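We start from the bonds that have to be made and broken, and we write the step out in full: `CC(=O)O/[CH:4]=[CH:7]\[CH:3]=[CH2:5].FC(F)[CH:1]=[O:9]>>CC(=O)O[C@@H:4]1[CH:7]=[CH:3][CH2:5][C@@H:1](C(F)F)[O:9]1`. Two new bonds form, C5-C1 and C4-O9. C1-O9 drops to a single bond. Along the four-carbon chain, C5-C3 and C7-C4 drop to single bonds, and C3-C7 rises to a double bond. C4 carries the acetoxy group and C1 carries the difluoromethyl group, and the drawing changes no bond to either group.

The step drawn here, read from left to right, is a hetero-Diels-Alder reaction of a diene with a heterodienophile.

Now for the saddle point. We have it from an optimisation at B3LYP-D3(BJ)/def2-SVP, along with the minima on both sides, and each other level we put on the board is a single point on those geometries. At the saddle point the reacting atoms form a ring of six atoms, and the shape is endo, with the difluoromethyl group as the reference group. How high does that saddle point lie? How far does the number differ from level to level? And what does the reaction energy come to at each level?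

Unless something else is named, barriers are counted from the separated molecules and given in electronic energy, in the gas phase, at B3LYP-D3(BJ)/def2-SVP.

For the level of the structures themselves, the calculation gives a 12.4 kcal/mol barrier in electronic energy above the separated molecules at B3LYP-D3(BJ)/def2-SVP in the gas phase. Under that we write a 20.8 kcal/mol barrier in electronic energy above the separated molecules at B3LYP/def2-SVP//B3LYP-D3(BJ)/def2-SVP in the gas phase. The next line holds a 20.7 kcal/mol barrier in electronic energy above the separated molecules at B3LYP/6-31G(d)//B3LYP-D3(BJ)/def2-SVP in the gas phase. Then comes a 14.2 kcal/mol barrier in electronic energy above the separated molecules at M06-2X/6-31G(d)//B3LYP-D3(BJ)/def2-SVP in the gas phase. The list closes with a 19.1 kcal/mol barrier in electronic energy above the separated molecules at ωB97M-V/def2-TZVP//B3LYP-D3(BJ)/def2-SVP in the gas phase.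

Now the reaction energies, with the levels in the same order. The structures' own level comes out with a -37.7 kcal/mol reaction energy in electronic energy between the separate, relaxed molecules of the two sides at B3LYP-D3(BJ)/def2-SVP in the gas phase. Beside it we put a -31.5 kcal/mol reaction energy in electronic energy between the separate, relaxed molecules of the two sides at B3LYP/def2-SVP//B3LYP-D3(BJ)/def2-SVP in the gas phase. The next line holds a -31.6 kcal/mol reaction energy in electronic energy between the separate, relaxed molecules of the two sides at B3LYP/6-31G(d)//B3LYP-D3(BJ)/def2-SVP in the gas phase. Then comes a -45.2 kcal/mol reaction energy in electronic energy between the separate, relaxed molecules of the two sides at M06-2X/6-31G(d)//B3LYP-D3(BJ)/def2-SVP in the gas phase. The list closes with a -39.1 kcal/mol reaction energy in electronic energy between the separate, relaxed molecules of the two sides at ωB97M-V/def2-TZVP//B3LYP-D3(BJ)/def2-SVP in the gas phase.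

Back to the barriers, and to the differences between the lines on the board. What does the dispersion term do for this saddle point?

At B3LYP-D3(BJ)/def2-SVP, in electronic energy, the D3(BJ) dispersion term lowers the barrier, counted from the separated molecules, by 8.4 kcal/mol.

And how far does each of the other levels stand from the level of the geometries? We take them in the order we used for the barriers.

Set against B3LYP-D3(BJ)/def2-SVP, B3LYP/6-31G(d)//B3LYP-D3(BJ)/def2-SVP raises the barrier, counted from the separated molecules, by 8.3 kcal/mol; both barriers are in electronic energy in the gas phase.

Set against B3LYP-D3(BJ)/def2-SVP, M06-2X/6-31G(d)//B3LYP-D3(BJ)/def2-SVP raises the barrier, counted from the separated molecules, by 1.8 kcal/mol; both barriers are in electronic energy in the gas phase.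

Set against B3LYP-D3(BJ)/def2-SVP, ωB97M-V/def2-TZVP//B3LYP-D3(BJ)/def2-SVP raises the barrier, counted from the separated molecules, by 6.7 kcal/mol; both barriers are in electronic energy in the gas phase.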